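The forecaster thought at once of two hydrogens changing places in a single event. The starting material is `N#CC(=O)CO` and the product is `N#C[C@H](O)C=O`; with the reacting atoms labelled the step reads `N#C[C:2](=[O:1])[CH2:5][OH:8]>>N#C[C@H:2]([OH:1])[CH:5]=[O:8]`. Reading the drawings is simple enough. C2 carries the cyano group and the carbonyl oxygen O1. Its neighbour C5 carries H5 and the hydroxyl oxygen O8, which holds H8. In the product the former H5 sits on C2 and the former H8 sits on O1. C5-H5 breaks and C2-H5 forms. O8-H8 breaks and O1-H8 forms. C2-O1 drops to a single bond, and O8-C5 rises to a double bond. The carbonyl group and the hydroxyl group trade carbons.

The forecaster pictured H5 crossing as a hydride between the two neighbouring carbons, and it pictured H8 crossing as a proton between the two oxygens. It reasoned that the two moves would be coupled in one cyclic arrangement. The forecaster argued that the cyano group should make C2 a better place for a hydride to land. Even so, it expected a hydride shift between adjacent carbons to be costly with no catalyst at hand, and it thought that the proton transfer would relieve this only in part. That reasoning led the forecaster to guess a high barrier.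

On the look of the saddle point, the forecaster judged that the two isomers should be close in energy, so it expected a central transition state. The forecaster reasoned that H5 should then sit roughly midway between C2 and C5, and it guessed the length of the forming C2-H5 bond on that footing. The forecaster held that H8 should likewise bridge the two oxygens, and it guessed a stretched value for the forming O1-H8 bond.

Now to what the calculation gives, geometry before energy. The reacting atoms close a ring of six atoms at the saddle point, and the calculation finds there C2-H5 at 1.58 Å and O1-H8 at 1.06 Å and C5-H5 at 1.29 Å and O8-H8 at 1.56 Å at the transition state. For reference, the calculation gives a C5-H5 distance of 1.11 Å at the reactant end of the path and an O8-H8 distance of 0.97 Å. On the other side it gives a C2-H5 distance of 1.11 Å at the product end of the path and an O1-H8 distance of 0.98 Å.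

How far has each bond come? A word on bookkeeping is needed here: charges are IAO charges and bond orders are Wiberg bond orders in the IAO basis, at B3LYP-D3(BJ)/def2-SVP. For the proton, O8-H8 has made 77% of its change in bond order at the transition state, and O1-H8 has made 76% of its change in bond order. For the hydrogen that travels between the carbons, C5-H5 has made 43% of its change in bond order, and C2-H5 has made 31% of its change in bond order. Across the set, on average the four forming and breaking bonds stand at 57% of their change in bond order. The calculation also states that O8-H8 is further along than C5-H5 at the transition state, and that O1-H8 is further along than C2-H5 at the transition state. As for the course of the reaction, the path runs in one stage, and along the path O8-H8 and O1-H8 change together. The calculation puts a figure on this with a synchronicity of 0.77 at the transition state.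

The vibration that carries the molecule over the top has a single imaginary frequency of 945i cm-1. Within that motion, of the stretching of the four forming and breaking bonds in the imaginary mode, C2-H5 makes up 45%, whereas of the stretching of the four forming and breaking bonds in the imaginary mode, O1-H8 makes up 8%.

What charge does the migrating H5 carry? The calculation gives H5 with a charge of 0.15 e at the reactant end of the path and then H5 with a charge of 0.15 e at the transition state. The carbon that receives it appears as C2 with a charge of 0.34 e at the reactant end of the path and as C2 with a charge of 0.23 e at the transition state.

That leaves the energies, and the convention comes with them: the level is ωB97M-V/def2-TZVP//B3LYP-D3(BJ)/def2-SVP in the gas phase and the energies are given in electronic energy, unless something else is named; a barrier is counted from the minimum at the reactant end of the path. The two isomers are separated by a reaction energy of 0.3 kcal/mol in electronic energy between the minima at the two ends of the path at ωB97M-V/def2-TZVP//B3LYP-D3(BJ)/def2-SVP in the gas phase. The climb comes out as a barrier of 47.8 kcal/mol in electronic energy above the minimum at the reactant end of the path at ωB97M-V/def2-TZVP//B3LYP-D3(BJ)/def2-SVP in the gas phase.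

The guesses can now be taken one at a time. On the height of the climb, the blind forecast of 42.0 kcal/mol for the barrier in electronic energy above the minimum at the reactant end of the path at ωB97M-V/def2-TZVP//B3LYP-D3(BJ)/def2-SVP in the gas phase came out 5.8 kcal/mol too low. On where the saddle point lies along the way, the blind forecast that the transition state would be central holds: this is a central transition state. On the carbon-hydrogen bond being made, the blind forecast of 1.38 Å for C2-H5 at the transition state came out 0.20 Å too short. On the oxygen-hydrogen bond being made, the forecast of 1.25 Å for O1-H8 came out 0.19 Å too long.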